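The reactant `C=C(C)[C:1](C[CH:9](N)[CH2:3][CH3:2])=[O:8]` is a ketone. Its carbonyl carbon C1 carries an isopropenyl group on one side and a methylene group on the other. That methylene group is bonded to C9, which bears an amino group and an ethyl group made of C3 and the terminal methyl carbon C2. H2 is one of the hydrogens on C2. The products are the cyclopropanol `C=C(C)[C:1]1([OH:8])C[CH:9]1N` and ethylene, `[CH2:2]=[CH2:3]`. Setting the two sides next to each other gives the list of changes. C9-C1 forms and closes a three-membered ring with the methylene carbon between them. O8-H2 forms and gives the hydroxyl group. C9-C3 breaks, and C2-H2 breaks. C3-C2 rises to a double bond in ethylene, and C1-O8 drops to a single bond in the alcohol. The six reacting atoms C1, O8, H2, C2, C3 and C9 make up a ring at the saddle point.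

What would one expect from these structures alone? The forecaster reasoned that the amino group could stabilise some positive character at its carbon as the ethyl group departs, and it reasoned that the isopropenyl group could soften the loss of the carbonyl double bond. The forecaster judged that neither effect could pay for breaking a strong carbon-hydrogen bond at an unactivated methyl group and a carbon-carbon single bond while a three-membered ring is built. It therefore expected a barrier above ordinary pericyclic values. On geometry, the forecaster argued that the oxygen should be largely protonated before the small ring could close, so the bond from the methyl carbon to the hydrogen was expected to be clearly stretched. Ring closure was expected to wait until the amino-bearing carbon was freed from the ethyl group, so the new carbon-carbon contact should remain long.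

For the transition state the calculation gives 2.18 Å for C9-C1 and 1.22 Å for O8-H2 and 2.58 Å for C9-C3 and 1.37 Å for C2-H2 at the transition state. On the ring-closing distance: the forecast of 2.10 Å for C9-C1 was 0.08 Å too short, which counts as a hit. On the breaking bond to hydrogen: the forecast of 1.45 Å for C2-H2 was 0.08 Å too long, which counts as a hit.

Distances say how the atoms stand; how much bonding each pair holds is a separate question, and here the charges are IAO charges and the bond orders are of Wiberg's kind, in the IAO basis, at B3LYP-D3(BJ)/def2-SVP on the data set's geometries. On the two breaking bonds: the bond order of C2-H2 at the transition state, 0.42, is larger than that of C9-C3, 0.27. On the two forming bonds: the bond order of C9-C1 at the transition state, 0.28, is smaller than that of O8-H2, 0.45. Set against the reactant and product values, C9-C3 has made 73% of its change in bond order at the transition state, and C9-C1 has made 31% of its change in bond order. For the hydrogen between its two partners, at the transition state, C2-H2 and O8-H2 are about equally far along. On hydrogen transfer against ring closure: the blind forecast that C2-H2 would be further along than C9-C1 at the transition state holds: C2-H2 is further along than C9-C1 at the transition state. The two bonds that change only in order show a bond order of 1.44 for C3-C2 at the transition state and a bond order of 1.30 for C1-O8. How is charge spread over the carbon that is bonded weakly on both sides, and over the hydrogen? The calculation gives a charge of 0.00 e on C9 and a charge of 0.25 e on H2. Over all four bonds, the four forming and breaking bonds have made 53% of their change in bond order on average, and the transition state is central.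

How high does this saddle point stand? As a convention for the energies, barriers are counted from the reactant as the data set optimised it on its own; unless something else is named they are given in electronic energy, in the gas phase, at B3LYP-D3/TZVP. The RGD1 data set gives the energies, at B3LYP-D3/TZVP; ours, on the set's geometries, are the bond orders and charges, at B3LYP-D3(BJ)/def2-SVP; the set assigned the saddle point to this reaction with a trained classifier, and it reports no path followed from it at a DFT level. The calculation gives a barrier in electronic energy at B3LYP-D3/TZVP in the gas phase (above the reactant as the data set optimised it on its own) that comes to 82.0 kcal/mol. On this height: the blind forecast of 70.0 kcal/mol for the barrier in electronic energy at B3LYP-D3/TZVP in the gas phase (above the reactant as the data set optimised it on its own) was 12.0 kcal/mol too low. For the two sides the calculation gives a reaction energy in electronic energy at B3LYP-D3/TZVP in the gas phase (between the molecules of the two sides, each as the data set optimised it on its own) that comes to 51.7 kcal/mol. For the back reaction, cyclopropanol plus ethylene, the calculation gives a 30.3 kcal/mol reverse barrier in electronic energy at B3LYP-D3/TZVP in the gas phase (above the separate products, each as the data set optimised it on its own).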